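Two ring groups sit next to the atoms that react here: an ortho-fluorophenyl ring on one partner and a furan ring on the other. The whole reaction as drawn is `Fc1ccccc1[C:7]#[N+:6][S-:9].c1cc([C:8]#[CH:3])co1>>Fc1ccccc1-[c:7]1[n:6][s:9][c:8](-c2ccoc2)[cH:3]1`. The first partner, `Fc1ccccc1[C:7]#[N+:6][S-:9]`, is a nitrile sulfide. Its fluorophenyl ring is bonded to C7, and the fluorine stands on the ring carbon right next to that point of attachment. C7 is triple-bonded to N6, which bears a formal positive charge, and N6 carries S9, which bears a formal negative charge. The other partner, `[CH:3]#[C:8]c1ccoc1`, is a terminal alkyne. Its inner carbon, C8, is bonded to the furan ring at a ring carbon one atom removed from the oxygen, and its end carbon, C3, bears the one alkyne hydrogen.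

So a three-atom chain with a carbon at one end and a sulfur at the other meets a two-carbon triple bond. Which end goes to which carbon? The product answers that: in `Fc1ccccc1-[c:7]1[cH:3][c:8](-c2ccoc2)[s:9][n:6]1`, C7 is bonded to C3 and S9 is bonded to C8. Two new bonds form, C7-C3 and S9-C8. Drawn as triple bonds in the reactants, C7-N6 and C3-C8 end up as bonds of the new ring. Read around that ring, the atoms run C7, N6, S9, C8, C3 and back to C7.

The product is an isothiazole, a five-membered ring with sulfur and nitrogen side by side. The furan ring ends up on the ring carbon next to sulfur, the fluorophenyl ring sits on the ring carbon next to nitrogen, and the carbon between them keeps the hydrogen from the alkyne. Every atom of both partners stays in the product, and nothing leaves. No bond at the fluorine or inside the furan ring changes as drawn.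

How high is the barrier to this ring closure?

No structure was relaxed in a solvent: each number there rests on single points at the gas-phase geometries and is set against the gas phase; energies are electronic, at B3LYP-D3(BJ)/def2-SVP, the barrier counted from the complex of the two partners; 0.5 kcal/mol or less counts as about the same. The calculation gives the step a barrier of 14.6 kcal/mol in the gas phase. The conductor-like model raises the barrier by 0.7 kcal/mol in acetonitrile and raises it by 0.4 kcal/mol in toluene: the second counts as about the same as in the gas phase. SMD raises the barrier by 0.8 kcal/mol in acetonitrile and raises it by 0.6 kcal/mol in toluene. The conductor-like model and SMD lie within 0.5 kcal/mol of each other in the barrier, for each solvent. The charges are IAO charges. The labelled atoms are, as drawn, C7, N6 and S9 of the nitrile sulfide and C8 and C3 of the alkyne: C7-C3 and S9-C8 are the new bonds, and C7-N6 and C3-C8 are the two triple bonds that become ring bonds. Signs aside, the labelled atoms bear about as much charge at the transition state as at the reactant end of the path. In every 100 steps computed alike whose labelled atoms bear about as much charge, signs aside, at the transition state, acetonitrile in the conductor-like model lowers the barrier in 46, raises it in 18 and leaves it about the same in 36: this step belongs to the 18 with the higher barrier; in SMD acetonitrile raises this step's barrier.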